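The bonds to be made and broken are read between the labelled atoms of this reaction: `CCC[C@H:1](C(C)C)[C:7](=O)[CH:3]=[N+:9]=[N-:8]>>CCC[C@H:1](C(C)C)[CH:3]=[C:7]=O.[N:9]#[N:8]`. The step drawn here, read from left to right, is a Wolff rearrangement. One bond forms, C1-C3, and two break, C1-C7 and C3-N9.

The reactant, `CCC[C@@H:1]([C:7](=O)[CH:3]=[N+:9]=[N-:8])C(C)C`, is a single open-chain molecule, a diazoketone with no ring. Its carbonyl carbon C7 bears the oxygen and has two carbon neighbours, C1 and C3. C1 is a stereocentre and carries a hydrogen, a propyl chain and an isopropyl group beside C7. C3 carries one hydrogen and is doubly bonded to N9, which bears the formal positive charge. N9 is in turn doubly bonded to the terminal nitrogen N8, which bears the formal negative charge.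

The two nitrogen atoms depart from C3 as a separate molecule, dinitrogen, `[N:9]#[N:8]`, in which N9-N8 is a triple bond and neither nitrogen has a formal charge. The organic product, `CCC[C@@H:1]([CH:3]=[C:7]=O)C(C)C`, is a ketene and is also free of formal charges. C7-C3 rises to a double bond: C7 now bears the oxygen and C3, with a double bond to each, and C3 bears its hydrogen and C1. The propyl chain and the isopropyl group stay on C1, unchanged. As drawn, the product keeps the arrangement at C1, with C3 standing where C7 stood.

Counted from the reactant at its lowest located minimum: electronic energies, gas phase, geometries from B3LYP-D3(BJ)/def2-SVP throughout. At B3LYP-D3(BJ)/def2-SVP this step's barrier is 41.9 kcal/mol, at ωB97M-V/def2-TZVP 31.6 kcal/mol: a move by -10.3 kcal/mol. Its class, 101 steps computed alike, has a median of -10.2 kcal/mol for that change, with eight of ten from -11.1 kcal/mol to -8.2 kcal/mol: this step lies inside that span. In eight of ten or more of these steps the class's median, added to the barrier at B3LYP-D3(BJ)/def2-SVP, gave the barrier at ωB97M-V/def2-TZVP to within 2.0 kcal/mol: on a next step of the class computed alike allow for that much. For this step the sum is 31.7 kcal/mol and the barrier at ωB97M-V/def2-TZVP 31.6 kcal/mol: 0.1 kcal/mol apart, within the allowance; without the median added the miss is 10.3 kcal/mol; this step is itself among the 101 steps counted.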